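What could the forecaster see, and what not? It had the structures, the bonds that change, the level and the medium, and it had no number from the calculation. The reaction as drawn is `COC(=O)[c:8]1c(=O)o[cH:6][cH:4][cH:2]1.CS/[CH:5]=[CH:3]/C>>COC(=O)[C@:8]12C(=O)O[C@H:6]([CH:4]=[CH:2]1)[C@@H:5](SC)[C@@H:3]2C`.

As drawn, from left to right, this step is a Diels-Alder reaction of a 2-pyrone with an alkene.

Partner A is `COC(=O)[c:8]1[cH:2][cH:4][cH:6]oc1=O`, which bears C2, C4, C6 and C8, and partner B is `C/[CH:3]=[CH:5]/SC`, which bears C3 and C5. On partner A the ester group stands on C8, beside the ring carbonyl, and C6 is bonded to the ring oxygen. On partner B the methylthio group stands on C5 and a methyl group on C3. C8-C3 and C6-C5 are the two bonds that form.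

What did the structures promise to someone without a computer? The forecaster mistakenly reasoned that the ester group and the ring carbonyl made C8 the electron-poor end of the diene, and that C6 was the richer end, when in fact these groups make the far end, C6, the electron-poor one. The forecaster judged that the methylthio group made C3 the nucleophilic carbon of partner B. It expected C8 to meet C3 and C6 to meet C5. That supposed polarization should make the transition state markedly asynchronous, with C8-C3 considerably advanced and C6-C5 lagging. The forecaster expected C8-C3 to be clearly the shorter of the two distances. The forecaster reasoned that the asynchrony and the ester group should ease the barrier, and that the loss of the conjugated ring and the methyl group on C3 should add to it. It expected a central transition state because the shorter bond would be only partly formed and the longer one barely begun.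

What does the saddle point look like? The optimised structure has a single imaginary frequency of 500i cm-1, and along the path the bonds change in one stage.

How long are the forming bonds there? The calculation has C8-C3 at 2.26 Å at the transition state. The forecast of 2.10 Å for C8-C3 came out 0.16 Å too short. The second forming bond stands as C6-C5 at 2.10 Å. The forecast of 2.60 Å for C6-C5 came out 0.50 Å too long. For scale, the optimised structures have C8-C3 at 1.58 Å at the product end of the path and C6-C5 at 1.54 Å. In the motion across the saddle point, C8-C3 makes up 34% of the stretching of the two forming bonds in the imaginary mode, and C6-C5 makes up 66% of the stretching of the two forming bonds in the imaginary mode.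

How far have the bonds come? Here the charges are IAO charges and the bond orders are of Wiberg's kind, in the IAO basis, at B3LYP-D3(BJ)/def2-SVP. The saddle point has a bond order of 0.36 for C8-C3 at the transition state and a bond order of 0.45 for C6-C5. Around the ring of partner A the calculation has a bond order of 1.55 for C2-C4, a bond order of 1.27 for C8-C2 and a bond order of 1.29 for C4-C6. On partner B the value is a bond order of 1.37 for C3-C5. C8-C3 has made 39% of its change in bond order, and C6-C5 has made 46% of its change in bond order. The two forming bonds have made 43% of their change in bond order on average. The blind forecast that the transition state would be central holds: the transition state is central.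

Where do the frontier orbitals of the two partners lie? Partner A has the HOMO of partner A at -6.9 eV at B3LYP-D3(BJ)/def2-SVP and the LUMO of partner A at -2.5 eV at B3LYP-D3(BJ)/def2-SVP. Partner B has the HOMO of partner B at -5.6 eV at B3LYP-D3(BJ)/def2-SVP and the LUMO of partner B at 0.5 eV at B3LYP-D3(BJ)/def2-SVP. The gap from the HOMO of partner B to the LUMO of partner A at B3LYP-D3(BJ)/def2-SVP, 3.2 eV, is smaller than the gap from the HOMO of partner A to the LUMO of partner B at B3LYP-D3(BJ)/def2-SVP, 7.4 eV.

How high is the climb? Throughout, energies are given in electronic energy at ωB97M-V/def2-TZVP//B3LYP-D3(BJ)/def2-SVP in the gas phase, unless something else is named, and a barrier is counted from the complex of the two partners. Between the two ends, the step has a reaction energy in electronic energy between the minima at the two ends of the path at ωB97M-V/def2-TZVP//B3LYP-D3(BJ)/def2-SVP in the gas phase that comes to -22.1 kcal/mol. For the climb itself, on the geometries optimised at B3LYP-D3(BJ)/def2-SVP, the saddle point's and those of the minima on both sides, the barrier in electronic energy above the complex of the two partners in the gas phase comes to 26.2 kcal/mol at B3LYP-D3(BJ)/def2-SVP, 25.9 kcal/mol at B3LYP-D3(BJ)/6-31G(d), 25.8 kcal/mol at M06-2X/6-31G(d), 31.6 kcal/mol at ωB97X-D/def2-TZVP and 28.1 kcal/mol at ωB97M-V/def2-TZVP. The blind forecast of 17.0 kcal/mol for the barrier in electronic energy above the complex of the two partners at ωB97M-V/def2-TZVP//B3LYP-D3(BJ)/def2-SVP in the gas phase came out 11.1 kcal/mol too low.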